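Let us put the step on the board: `O[C@H]1C[C@@H](O[C@@H]1CO)n1c([nH]c(=O)c([c:7]1)N(C[CH:8]=[CH2:6])C(C)=O)=O>>[c:7]12c(c(=O)[nH]c(=O)n2[C@H]2C[C@H](O)[C@@H](CO)O2)N(C[C@H:8]1[CH2:6])C(C)=O`. One bond has to be made, C8-C7, and none has to break. C6-C8 drops to a single bond. In the reactant the radical centre is C7, a ring carbon; in the product it is C6, a methylene end. As drawn, the step is a closure of a five-membered ring by an aryl radical on an allyl group.

What sits around these atoms? C7 is bonded to the ring nitrogen that carries the sugar ring, and to the ring carbon that carries the amide nitrogen. That amide nitrogen bears the acetyl group and, through a methylene, C8. The other neighbour of C8 is C6. The new ring therefore holds C7, C8, the methylene, the amide nitrogen and the ring carbon. In the product C8 is drawn as a stereocentre.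

Two questions now stand on the board. How far apart are C8 and C7 in the transition structure, and how far has C6-C8 changed there? The calculation places C8-C7 at 2.28 Å at the saddle point, against C8-C7 at 1.52 Å in the path's last minimum. For the other bond we set three pictures side by side: C6-C8 at 1.33 Å at the path's reactant end, C6-C8 at 1.35 Å at the saddle point and C6-C8 at 1.48 Å at the path's end.

How high is the climb, and where does the step end? A word on the energies: gas-phase electronic energy is meant, measured from the minimum on the reactant side. The neural network potential OrbMol v2 supplied energies and structures. The climb to this transition state comes out as a 2.6 kcal/mol barrier. The step as a whole has a reaction energy that comes to -28.6 kcal/mol between the path's two minima. The path started from a single initial conformer. The potential stands in for ωB97M-V in def2-TZVPD.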